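Which groups sit on and next to the reacting atoms in `CC[C:2]1=[C:9](Cl)[C@@H:3]2CC[C@H:8]1[C:4]2=[O:7]>>CC[C:2]1=[CH:8]CC[CH:3]=[C:9]1Cl.[C-:4]#[O+:7]`? C4 carries the carbonyl oxygen O7 and is bonded to C3 and C8, each of which carries one hydrogen. C9, beside C3, carries chlorine; C2, beside C8, carries an ethyl group.

As drawn, from left to right, this step is a cheletropic loss of carbon monoxide from a cyclic ketone to a diene.

What stands on each side? The left side is a single bridged bicyclic ketone. Its six-membered carbocycle contains one carbon-carbon double bond and two methylene groups, and the carbonyl carbon forms a one-atom bridge across that ring. The right side holds two molecules: the diene `CCC1=CCCC=C1Cl`, a six-membered ring with two carbon-carbon double bonds joined by one single bond, and carbon monoxide `[C-]#[O+]`.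

Which bonds are gone, and which are new? C3-C4 and C8-C4 break, and the bridge is gone. C3-C9 rises to a double bond, C2-C8 rises to a double bond, and C9-C2 drops to a single bond. C4 and O7 stand apart as carbon monoxide, drawn with a triple bond, a formal negative charge on C4 and a formal positive charge on O7.

Each reaction energy is taken between the separate, relaxed molecules of the two sides; one set of geometries, optimised at B3LYP-D3(BJ)/def2-SVP, serves both levels; electronic energies in the gas phase are used throughout.

For this step the calculation gives a reaction energy of 11.5 kcal/mol at B3LYP-D3(BJ)/def2-SVP and of 6.2 kcal/mol at B3LYP-D3(BJ)/def2-TZVP; that is a shift of -5.3 kcal/mol.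

Among the 454 steps counted for this class, the median shift is -6.3 kcal/mol and eight of ten fall between -6.9 kcal/mol and -5.6 kcal/mol; this step is among those counted and lies over that span.

For a further step in this class, the estimate of the reaction energy at B3LYP-D3(BJ)/def2-TZVP is the value at B3LYP-D3(BJ)/def2-SVP less 6.3 kcal/mol, usually to within 0.7 kcal/mol, as far as that span reaches from the median; such a margin covers the move from one level to the other and says nothing of the error left at the second.

Worked on this step, 11.5 kcal/mol less 6.3 kcal/mol makes 5.2 kcal/mol, against 6.2 kcal/mol at B3LYP-D3(BJ)/def2-TZVP, 1.0 kcal/mol away, outside the margin.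

How often such an estimate holds was counted on some computed cases of the class; for further cases it may hold less often.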